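Which bonds have to be made and broken in this step, and what does the calculation give for its barrier: `N#C[C:2]([CH:1]=[CH2:7])=[CH2:6].C/[CH:8]=[CH:3]/C#N>>C[C@H:8]1[CH2:7][CH:1]=[C:2](C#N)[CH2:6][C@@H:3]1C#N`?

The step drawn here, read from left to right, is a Diels-Alder reaction.

Two new bonds have to be made: C7-C8 forms between a methylene end of the diene and the methyl-bearing carbon of the alkene, and C6-C3 forms between the other methylene end and the cyano-bearing carbon. The other four changes are changes of bond order: C7-C1 drops to a single bond, C2-C6 drops to a single bond, C8-C3 drops to a single bond, and C1-C2 rises to a double bond.

Now look at each partner as drawn. The diene is a chain of four carbons, C7, C1, C2 and C6, with a double bond C7-C1, a double bond C2-C6 and the single bond C1-C2 between them. C7 and C6 each bear two hydrogens, C1 bears one hydrogen, and C2 bears a cyano group. The alkene has its double bond at C8-C3. C8 bears one hydrogen and a methyl group; C3 bears one hydrogen and a cyano group, and the two groups are drawn trans across that double bond.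

The transition state in the calculation is endo, and there the reacting atoms form a ring of six atoms.

What is new in the product is a six-membered carbon ring, with its one ring double bond at C1-C2. C2 still bears its cyano group and C1 its hydrogen. C7 and C6 are now ring methylene groups; C8 holds the methyl group and C3 the cyano group, each with one hydrogen, and both are stereocentres as drawn.

Both barriers are electronic energies in the gas phase, counted from the separated molecules, on geometries from B3LYP-D3(BJ)/def2-SVP. This step's barrier reads 16.4 kcal/mol at B3LYP-D3(BJ)/def2-SVP and 19.8 kcal/mol at B3LYP-D3(BJ)/def2-TZVP, a move by +3.4 kcal/mol. That move has a median of +4.1 kcal/mol in its class (3,831 steps computed alike) and runs from +3.3 kcal/mol to +5.1 kcal/mol in eight of ten: this step lies inside that span. A next step of this class computed alike: its barrier at B3LYP-D3(BJ)/def2-SVP plus the class's median, give or take 1.0 kcal/mol, is what to expect at B3LYP-D3(BJ)/def2-TZVP: it held in eight of ten or more of these steps. Held against this step: the sum, 20.5 kcal/mol, lies 0.7 kcal/mol from the barrier at B3LYP-D3(BJ)/def2-TZVP, 19.8 kcal/mol: inside the allowance.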